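`C[Si](C)(C)O[C:6](=[CH2:3])[CH2:7][O:4][C:1](C)=[S:5]`

The ring to watch has six atoms: S5, C1, O4, C7, C6 and C3. The whole step as drawn: `C[Si](C)(C)O[C:6](=[CH2:3])[CH2:7][O:4][C:1](C)=[S:5]>>C[Si](C)(C)O[C:6]([CH2:3][S:5][C:1](C)=[O:4])=[CH2:7]`. As drawn, from left to right, this step is a concerted [3,3] rearrangement of an O-allylic thiono compound to the S-allylic thiolo compound. Reading along the ring, S5-C3 forms and O4-C7 breaks. C1-O4 rises to a double bond and S5-C1 drops to a single bond. On the other side, C7-C6 rises to a double bond and C6-C3 drops to a single bond. The oxygen carrying the trimethylsilyl group stays on C6. At the saddle point the ring is a chair.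

One saddle point, then, and two questions for these notes. How high is it? And when I write "the barrier", which number do I mean?

The level is ωB97M-V/def2-TZVP//B3LYP-D3(BJ)/def2-SVP in the gas phase and the energies are given in electronic energy, unless something else is named; a barrier is counted from the reactant at its lowest located minimum. The saddle point comes in with a 35.3 kcal/mol barrier at ωB97M-V/def2-TZVP//B3LYP-D3(BJ)/def2-SVP in the gas phase, in electronic energy, above the reactant at its lowest located minimum.

Now the kinds of energy, one term at a time. Zero-point energy comes in next. The calculation then has a 33.6 kcal/mol barrier at ωB97M-V/def2-TZVP//B3LYP-D3(BJ)/def2-SVP in the gas phase, in electronic energy with zero-point energy, above the reactant at its lowest located minimum. Enthalpy is the next term along. Here the step shows a 33.4 kcal/mol barrier at ωB97M-V/def2-TZVP//B3LYP-D3(BJ)/def2-SVP in the gas phase, in enthalpy, above the reactant at its lowest located minimum. Free energy is next, with every mode treated the plain way. Its number is a 35.1 kcal/mol barrier at ωB97M-V/def2-TZVP//B3LYP-D3(BJ)/def2-SVP in the gas phase, in free energy (harmonic, 1 atm), above the reactant at its lowest located minimum. The low modes are the next thing to change. That treatment gives a 34.3 kcal/mol barrier at ωB97M-V/def2-TZVP//B3LYP-D3(BJ)/def2-SVP in the gas phase, in free energy (low modes after Grimme, 1 atm), above the reactant at its lowest located minimum.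

One choice remains for a free energy. The standard state of a free energy for a dissolved species is the fixed concentration to which that species is referred. The plain treatment on that reference gives a 35.1 kcal/mol barrier at ωB97M-V/def2-TZVP//B3LYP-D3(BJ)/def2-SVP in the gas phase, in free energy (harmonic, 1 M), above the reactant at its lowest located minimum.

Next question: what becomes of the number when only the level changes and the geometries stay put? On the geometries optimised at B3LYP-D3(BJ)/def2-SVP, the saddle point's and those of the minima on both sides, the barrier in electronic energy above the reactant at its lowest located minimum in the gas phase comes to 29.2 kcal/mol at B3LYP-D3(BJ)/def2-SVP, 36.7 kcal/mol at M06-2X/6-31G(d), 31.9 kcal/mol at PBE0-D3(BJ)/def2-TZVP, 34.5 kcal/mol at ωB97X-D/6-311+G(d,p) and 35.3 kcal/mol at ωB97M-V/def2-TZVP.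

Last, the continuum media. The barrier, counted from the reactant at its lowest located minimum, moves by 0.5 kcal/mol, which counts as about the same, on the way from the gas phase into the SMD (solvation model based on density) continuum model of acetonitrile, at B3LYP-D3(BJ)/def2-SVP, in electronic energy, and the barrier, counted from the reactant at its lowest located minimum, moves by 0.1 kcal/mol, which counts as about the same, on the way from the gas phase into the SMD (solvation model based on density) continuum model of toluene, at B3LYP-D3(BJ)/def2-SVP, in electronic energy.

Where does the step lead? The path ends with a -13.1 kcal/mol reaction energy at B3LYP-D3(BJ)/def2-SVP in the gas phase, in electronic energy, between the minima at the two ends of the path. The step has a -14.3 kcal/mol reaction energy at ωB97M-V/def2-TZVP//B3LYP-D3(BJ)/def2-SVP in the gas phase, in electronic energy, between the minima at the two ends of the path.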